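Groups at the reacting atoms first, read off `COC[C@:5]1(C)[CH:3]=[CH:8][CH2:4][S:7]1(=O)=O>>COC/[C:5](C)=[CH:3]\[CH:8]=[CH2:4].O=[S:7]=O`: C5 bears a methyl group and a methoxymethyl group, C4 bears two hydrogens, and S7 bears two doubly bonded oxygens. As drawn, from left to right, this step is a cheletropic loss of sulfur dioxide from a 3-sulfolene to a diene. The reactant is a five-membered ring of one sulfur and four carbons, with one carbon-carbon double bond. S7 is bonded to C5 and to C4. C3 and C8 hold the ring's double bond, with one hydrogen on each, and C3 is bonded to C5 while C8 is bonded to C4. C5 is a stereocentre as drawn, its four neighbours being S7, C3, the methyl group and the methoxymethyl group. The product side has two separate molecules: an open-chain diene with the carbon sequence C5, C3, C8, C4, and sulfur dioxide, which holds S7 and its two oxygens. C5-S7 breaks and C4-S7 breaks. C5-C3 rises to a double bond, C8-C4 rises to a double bond, and C3-C8 drops to a single bond. C4 is now a methylene end of the diene. C5 carries no stereocentre on the product side. The new double bond C5-C3 is drawn with the methoxymethyl group on the same side as C8. The comparison is of electronic energies in the gas phase; one set of geometries, optimised at B3LYP-D3(BJ)/def2-SVP, serves both levels; reaction energies are differences between the separate, relaxed molecules of the two sides. The reaction energy of this step is 10.9 kcal/mol at B3LYP-D3(BJ)/def2-SVP, 18.4 kcal/mol at ωB97M-V/def2-TZVP; that is a shift of +7.5 kcal/mol. Within the class, over 493 counted steps, the shift has a median of +8.8 kcal/mol, eight of ten from +7.6 kcal/mol to +10.1 kcal/mol; this step is among those counted and lies under that span. For a further step in this class, its reaction energy at B3LYP-D3(BJ)/def2-SVP plus 8.8 kcal/mol stands for the one at ωB97M-V/def2-TZVP, usually to within 1.3 kcal/mol, that span's farthest reach from its median; the margin is on the shift between the two levels alone, not on how accurate either level is. This step by the rule: 10.9 kcal/mol plus 8.8 kcal/mol comes to 19.7 kcal/mol, where ωB97M-V/def2-TZVP gives 18.4 kcal/mol; the two values lie 1.3 kcal/mol apart, inside the margin; since the margin is the span's longer side, a step beyond the end nearer the median can still lie inside it.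

How often such an estimate holds was counted on some computed cases of the class; for further cases it may hold less often.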